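`CC(C)(C)[C:8]([O:6][CH2:3][CH:9]=[CH2:1])=[S:4]>>CC(C)(C)[C:8](=[O:6])[S:4][CH2:1][CH:9]=[CH2:3]`

`FC(F)(F)[C:8]([O:6][CH2:3][CH:9]=[CH2:1])=[S:4]>>FC(F)(F)[C:8](=[O:6])[S:4][CH2:1][CH:9]=[CH2:3]`

The pair shown is made of two reactions of a single class: from left to right as drawn, a [3,3] rearrangement of an O-allylic thiono compound to the S-allylic thiolo compound, drawn as one step each time.

Swap one group and you have the other reaction: C8 bears a tert-butyl group in the tert-butyl member and a trifluoromethyl group in the trifluoromethyl member. On the left-hand side of each reaction stands the thiono compound: C8 holds S4 by a double bond and O6 by a single bond, and O6 carries an allyl chain, bonded through C3, with C9 next along and a double bond from C9 to the end carbon C1. On the right-hand side stands the thiolo compound, with the allyl chain on sulfur. The bond that the right-hand side has and the left-hand side lacks is S4-C1, and O6-C3 is gone. At the carbon that bears the changed group, C8-O6 rises to a double bond and S4-C8 drops to a single bond. Along the chain, C3-C9 rises to a double bond and C9-C1 drops to a single bond. The changed group sits on C8 on both sides, right on an atom whose bonds change. S4 and O6, where the new bond and the broken one are anchored, are direct neighbours of C8, and C3, C9 and C1 stand further off.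

The level B3LYP-D3(BJ)/def2-SVP and the gas phase are common to the four reaction energies; reaction energies are ranked with their signs, the more negative being the lower, and not ranked at 1.0 kcal/mol or less apart; for both members the reaction energy is taken between the reactant and the product, each at its lowest located minimum, right-hand side less left-hand side; reactants and products keep the structures optimised at B3LYP-D3(BJ)/def2-SVP, where their harmonic frequencies are computed as well; zero-point correction means adding, for each molecule, the energy that its harmonic vibrations keep at absolute zero.

In electronic energy the reaction energy of the tert-butyl member is -12.3 kcal/mol and that of the trifluoromethyl member -11.4 kcal/mol: a difference of 0.9 kcal/mol, too close to call.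

The reaction energies in the zero-point-corrected energy are -13.4 kcal/mol (the tert-butyl member) and -12.3 kcal/mol (the trifluoromethyl member); the difference comes to 1.1 kcal/mol, and the lower value belongs to the tert-butyl member.

Run the trifluoromethyl member's reaction forwards and the tert-butyl member's backwards, on paper: the energy of that exchange is the trifluoromethyl member's reaction energy less the tert-butyl member's.

From electronic energy to the zero-point-corrected energy, -1.1 kcal/mol is the shift of the tert-butyl member's reaction energy and -0.9 kcal/mol that of the trifluoromethyl member's; the difference reads +0.9 kcal/mol in electronic energy and +1.1 kcal/mol in the zero-point-corrected energy and so changes by 0.2 kcal/mol.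

From 121 reactions of this class 143 pairs were formed and counted: the median sizes are 0.9 kcal/mol for the shift of a reaction energy and 0.1 kcal/mol for the change of a difference; in eight pairs out of ten the change stays at 0.2 kcal/mol or less; 64 pairs can be ranked in electronic energy, and in the zero-point-corrected energy the ranking is unchanged in 60, reversed in none and lost, as too close, in 4; this pair was itself counted.

If the pair is a new one of this class, the difference in electronic energy serves as the estimate in the zero-point-corrected energy, to within 0.2 kcal/mol eight times out of ten; the ranking is kept in 60 of 64 ranked pairs; for a single reaction energy the median shift is 0.9 kcal/mol, two times the difference's 0.1 kcal/mol or more; the accuracy of the harmonic treatment is not what these counts test.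

In this pair the difference changes by 0.2 kcal/mol, within the rule's 0.2 kcal/mol; the call is too close in electronic energy; in the zero-point-corrected energy the lower reaction energy belongs to the tert-butyl member.

How often such an estimate holds was counted on some computed cases of the class; for further cases it may hold less often.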